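The bonds that have to be made and broken are read from the labelled reaction `O=[CH:8][N:2]1[CH2:1][CH2:5]1>>O=[CH:8][CH2:5][N:2]=[CH2:1]`. Sorted by what happens to the bonds, this step stands with steps that start from one molecule, from two public data sets, recomputed alike, in which likewise a carbon-carbon bond forms, a carbon-carbon bond breaks, a carbon-nitrogen bond breaks and a carbon-nitrogen single bond becomes a double bond. In the steps of one class the same bonds change and the same ones share an atom; the members have at most 10 non-hydrogen atoms. The reactant is a neutral molecule built on a three-membered ring of N2, C1 and C5, an aziridine. C1 and C5 are both methylene groups, each bearing two hydrogens and no other substituent. N2 carries a formyl group through C8, and its three bonds go to C1, C5 and C8, as in a formamide. C8 bears one hydrogen and a doubly bonded oxygen. Neither side of the reaction carries a formal charge. C8-C5 forms, joining the formyl carbon to a ring carbon. C1-C5, the carbon-carbon bond of the ring, breaks, and the ring opens. C8-N2 breaks, detaching the formyl carbon from nitrogen. N2-C1 rises to a double bond. At the saddle point the reacting atoms C8, N2, C1 and C5 form a ring of four atoms. The product is an open chain: C5 is now a methylene group that links N2 to the aldehyde carbon C8, and N2 ends in a double bond to the terminal methylene C1, an imine. Both barriers are electronic energies in the gas phase, counted from the minimum at the reactant end of the path, on geometries from B3LYP-D3(BJ)/def2-SVP. At B3LYP/def2-SVP this step's barrier is 79.3 kcal/mol, at B3LYP-D3(BJ)/def2-SVP 79.1 kcal/mol: a move by -0.2 kcal/mol. Of its class 162 steps are computed alike: for them that move has a median of -0.6 kcal/mol, and eight of ten lie between -1.7 kcal/mol and +0.2 kcal/mol: this step lies inside that span. The class's median move, -0.6 kcal/mol, is smaller than the allowance, so it is the allowance that counts; for a next step of this class computed alike, add the class's median to its barrier at B3LYP/def2-SVP and allow 1.1 kcal/mol either way for the barrier at B3LYP-D3(BJ)/def2-SVP: in the class itself that held for eight of ten or more of the steps. If nothing is added, this step's barrier at B3LYP/def2-SVP is 0.2 kcal/mol off the one at B3LYP-D3(BJ)/def2-SVP; adding the median gives 78.7 kcal/mol and leaves 0.4 kcal/mol: within the allowance; here the barrier at B3LYP/def2-SVP taken as it is lies nearer than the sum. The 162 steps counted include this step.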